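What sits on the reacting atoms, before anything is computed? The methyl member is drawn as `C[C:1](C)=[C:7]=O.C[C:3]#[CH:9]>>C[C:1]1(C)[C:7](=O)[C:3](C)=[CH:9]1`. One reactant, `C[C:1](C)=[C:7]=O`, is a ketene in all four members: C1 carries two methyl groups, and C7, the carbon next to it, carries the oxygen. The other reactant here, `[CH:9]#[C:3]C`, is a terminal alkyne: C9 carries a hydrogen and C3 carries a methyl group.

What must happen to these atoms? Two bonds form, C1-C9 and C7-C3. C1-C7 drops to a single bond, and C3-C9, a triple bond in the reactant, is a double bond in the product. The product `CC1=CC(C)(C)C1=O` is drawn with a four-membered ring that carries a carbonyl group.

What can differ, then? One position: the group on C3, which stands directly on a reacting atom, while C9 has its hydrogen in every member. The chloro member has `[CH:9]#[C:3]Cl` as its alkyne, the 2-thienyl member has `[CH:9]#[C:3]c1cccs1`, and the 2-furyl member has `[CH:9]#[C:3]c1ccco1`. As drawn, the four fall into two pairs. In the 2-thienyl and 2-furyl members a five-membered ring stands on C3, joined through the ring carbon next to the heteroatom, sulfur in one and oxygen in the other. In the methyl member a carbon with three hydrogens stands on C3, and in the chloro member a single chlorine atom.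

Can the barriers be ranked from this alone? A forecaster who saw no energies tried it. The forecaster reasoned that the alkyne would push electron density toward C7 as positive character gathered on the alkyne fragment. It reasoned that the group on C3 would count in two ways: by feeding electron density into the alkyne and by spreading that positive character. The forecaster judged that the two ring groups would do both best because they would be conjugated with the triple bond. It thought that the 2-furyl member should have the lowest barrier because oxygen would donate its lone pair more strongly, and that the 2-thienyl member should sit just above it. The methyl group was expected to sit clearly higher as a weak donor with no conjugation to offer. The forecaster reasoned that the chloro group would pull electron density from the alkyne and that its lone-pair donation would be too weak to compensate, and it expected the highest barrier there.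

What has to be known to test that ranking? Four barriers, each counted on one footing.

What follows is electronic energy at ωB97M-V/def2-TZVP on geometries from B3LYP-D3(BJ)/def2-SVP in the gas phase wherever nothing else is named, with each barrier counted from the separated molecules. The blind forecast that the barriers would rise in the order the 2-furyl member, the 2-thienyl member, the methyl member and the chloro member holds as far as the calculation tells them apart: in rising order of the barrier in electronic energy above the separated molecules at ωB97M-V/def2-TZVP//B3LYP-D3(BJ)/def2-SVP in the gas phase: the 2-furyl member, 29.0 kcal/mol, and the 2-thienyl member, 29.1 kcal/mol, and the methyl member, 29.3 kcal/mol, about the same; the chloro member, 31.0 kcal/mol. Across the four members that is a range of 2.0 kcal/mol between the lowest and the highest value of the barrier in electronic energy above the separated molecules at ωB97M-V/def2-TZVP//B3LYP-D3(BJ)/def2-SVP in the gas phase in the series. What does the method behind the geometries say about the same climb? There the series has a range of 1.2 kcal/mol between the lowest and the highest value of the barrier in electronic energy above the separated molecules at B3LYP-D3(BJ)/def2-SVP in the gas phase in the series.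

A barrier is one number per member, and a sceptic wants to see what else varies across the same four. Does the energy of the whole reaction vary with them? In rising order of the reaction energy in electronic energy between the separate, relaxed molecules of the two sides at ωB97M-V/def2-TZVP//B3LYP-D3(BJ)/def2-SVP in the gas phase: the chloro member, -50.6 kcal/mol; the 2-furyl member, -46.7 kcal/mol; the 2-thienyl member, -45.5 kcal/mol; the methyl member, -43.0 kcal/mol.

That describes the two ends of the reaction. What of the saddle point between them? Its description needs a convention for charges and for how far a bond has come. Charges are IAO charges and bond orders are Wiberg bond orders in the IAO basis, at B3LYP-D3(BJ)/def2-SVP.

Where on the path does the saddle point stand? The transition state is early in all four members.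

Does a single length separate the members? Take the new bond at C9 as the test case. In rising order of the length of C1-C9 at the transition state: the methyl member, 2.71 Å, and the 2-thienyl member, 2.72 Å, about the same; the 2-furyl member, 2.76 Å; the chloro member, 2.91 Å. The other forming bond stands at a C7-C3 distance of 1.70 Å at the transition state of the methyl member, beside a C7-C3 distance of 1.74 Å at the transition state of the 2-thienyl member. The remaining two have a C7-C3 distance of 1.76 Å at the transition state of the 2-furyl member and a C7-C3 distance of 1.79 Å at the transition state of the chloro member.

Which of the two new bonds has come further in each member? At the transition state of the methyl member, C1-C9 is less advanced than C7-C3, and at the transition state of the 2-thienyl member, C1-C9 is less advanced than C7-C3. Likewise, at the transition state of the 2-furyl member, C1-C9 is less advanced than C7-C3, and at the transition state of the chloro member, C7-C3 is further along than C1-C9.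

Can the charges add anything? One charge alone tells a sceptic nothing, and the useful reading sets the same atom side by side across the members. The atom to ask about is the one that bears the varied group. Its values begin with a charge of 0.03 e on C3 at the transition state of the methyl member and a charge of 0.01 e on C3 at the transition state of the 2-thienyl member. Beside them stand a charge of 0.00 e on C3 at the transition state of the 2-furyl member and a charge of -0.05 e on C3 at the transition state of the chloro member.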